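Take the step as drawn and read off the groups on and next to its reacting atoms: `COC[C@@H]1C[C@H:1]2[C:5](=O)[O:9][C@@H:6]1[CH:3]=[CH:8]2>>O=[C:5]=[O:9].COC[C@@H]1C[CH:1]=[CH:8][CH:3]=[CH:6]1`. As drawn, from left to right, this step is a retro-Diels-Alder loss of carbon dioxide from the bicyclic adduct of a 2-pyrone and an alkene. What do you find at the two bridgeheads of `COC[C@@H]1C[C@@H:1]2[CH:8]=[CH:3][C@H:6]1[O:9][C:5]2=O`? They are C1 and C6, each carrying one hydrogen. C1 is bonded to the carbonyl carbon C5, C6 is bonded to the oxygen O9, and C5 and O9 are bonded to each other, an ester group spanning the two bridgeheads. A double bond between C8 and C3 makes up a further bridge, with C8 on C1 and C3 on C6. What stands next to the bridgeheads in the remaining bridge? Beside C1 you have a ring methylene, and beside C6 the ring carbon that bears the methoxymethyl group. Which bonds have to go? Two bonds break: C1-C5 and C6-O9. C5 and O9 leave as `O=[C:5]=[O:9]`, and O9-C5 rises to a double bond. And the ring left behind? C1-C8 and C3-C6 each rise to a double bond, C8-C3 drops to a single bond, and you have the diene `COC[C@H]1C=CC=CC1`. Every structure stays as optimised in the gas phase; a solvent model changes the energy alone; the level is B3LYP-D3(BJ)/def2-SVP throughout, and the kind of energy is electronic; barriers are heights above the reactant at its lowest located minimum. This step's barrier stands at 30.8 kcal/mol in a conductor-like polarizable continuum model of acetonitrile and at 31.2 kcal/mol in the SMD (solvation model based on density) continuum model of acetonitrile, a shift of +0.4 kcal/mol with the change of model. Among the steps counted for the class, 400 in all, the barrier shifts by a median of +0.3 kcal/mol, in eight of ten steps by +0.1 kcal/mol to +0.4 kcal/mol; this step, itself counted, lies at the upper edge of that span. If a further step of this class is in question, to get the barrier in the SMD model of acetonitrile, add 0.3 kcal/mol to the one in the conductor-like model of acetonitrile, plus or minus 0.2 kcal/mol, the span's greatest distance from the median; the margin is as wide as the shift scatters in the class and says nothing of a model's accuracy; with 0.2 kcal/mol of margin on 0.3 kcal/mol, eight cases of ten share the sign of the shift, while its size runs from +0.1 kcal/mol to +0.4 kcal/mol. With this step's own numbers the rule reads 30.8 kcal/mol plus 0.3 kcal/mol, or 31.1 kcal/mol; computed in the SMD model of acetonitrile, the barrier is 31.2 kcal/mol, so that 0.1 kcal/mol lies between the two, inside the margin; with nothing added the gap would be 0.4 kcal/mol. On the same geometries the more reliable ωB97M-V/def2-TZVP puts this step's gas-phase barrier 7.2 kcal/mol higher than B3LYP-D3(BJ)/def2-SVP does.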